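Which bonds have to be made and broken in `COC/[C:4](C)=[S+:2]/[O-:7].COC(=O)[CH:6]=[CH2:3]>>COC[C@@:4]1(C)[S:2][O:7][C@@H:6](C(=O)OC)[CH2:3]1`, and what does the calculation say about the barrier of this step?

Two bonds have to be made, C4-C3 and O7-C6. No bond breaks outright as drawn: C4-S2 drops to a single bond, and C3-C6 drops to a single bond. The step drawn here, read from left to right, is a 1,3-dipolar cycloaddition of a sulfine (a thiocarbonyl oxide) to an alkene.

Take the two molecules in turn. The sulfine is `COC/[C:4](C)=[S+:2]/[O-:7]`. Its carbon, C4, carries a methyl group and a methoxymethyl group and is doubly bonded to S2. S2 holds a positive formal charge and carries O7, which holds a negative formal charge. The three atoms C4, S2 and O7 form the chain that the alkene has to bridge. The alkene is methyl acrylate, `[CH2:3]=[CH:6]C(=O)OC`. Its double bond joins C3, a methylene end with two hydrogens, to C6, which carries one hydrogen and the methyl ester group.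

Now look at which ends meet. C4, the carbon with the methyl and methoxymethyl groups, bonds to C3, the methylene end. O7 bonds to C6, the carbon with the ester group. S2 gains no new partner and stays between C4 and O7.

The product is `COC[C@:4]1(C)[CH2:3][C@H:6](C(=O)OC)[O:7][S:2]1`. What is new in it is a five-membered ring of C4, S2, O7, C6 and C3. C4 and C6 are new stereocentres as drawn, C4 with no hydrogen and C6 with one, and S2 and O7 hold no formal charge.

Barriers from the separated molecules, in electronic energy, in the gas phase, on geometries optimised at B3LYP-D3(BJ)/def2-SVP. At B3LYP/def2-SVP this step's barrier is 17.1 kcal/mol, at B3LYP-D3(BJ)/def2-SVP 6.3 kcal/mol: a move by -10.8 kcal/mol. The class's own record, 423 steps computed alike: a median move of -10.3 kcal/mol, eight of ten from -12.4 kcal/mol to -8.1 kcal/mol: this step lies inside that span. In eight of ten or more of these steps the class's median, added to the barrier at B3LYP/def2-SVP, gave the barrier at B3LYP-D3(BJ)/def2-SVP to within 2.2 kcal/mol: on a next step of the class computed alike allow for that much. Held against this step: the sum, 6.8 kcal/mol, lies 0.5 kcal/mol from the barrier at B3LYP-D3(BJ)/def2-SVP, 6.3 kcal/mol: inside the allowance. The def2-SVP basis is too small for the bonds of oxidised sulfur. On the same geometries the more reliable ωB97M-V/def2-TZVP gives this step a barrier of 18.8 kcal/mol.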